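Take this reaction with me: `C=C/[CH:6]=[N+:2](/C)[O-:8].CC(C)OC[C:7]#[CH:5]>>C=C[C@H:6]1[N:2](C)[O:8][CH:5]=[C:7]1COC(C)C`. Look at what sits on the reacting atoms. C6 carries a vinyl group and one hydrogen, and you see it joined by a double bond to N2. N2 carries a methyl group as well as O8, and the drawing gives N2 a formal positive charge and O8 a formal negative one. In the other partner, C5 is the terminal carbon of the triple bond and carries one hydrogen. Its neighbour C7 carries a methylene group, and that methylene group leads through an ether oxygen to an isopropyl group. The step drawn here, read from left to right, is a 1,3-dipolar cycloaddition of a nitrone to an alkyne.

Now compare the two sides of the drawing. Two bonds form: C6-C7 and O8-C5. C6-N2 drops to a single bond, and C7-C5 is drawn as a triple bond on the left and a double bond on the right. C7 and C5 stay joined, and so do C6 and N2, and N2 and O8. The product as drawn holds a five-membered ring. Its vinyl group stays on C6, its methyl group on N2, and the ether side chain on C7.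

You need two conventions for the walk along the path. Here the level is B3LYP-D3(BJ)/def2-SVP in the gas phase, energies are told in electronic energy and a barrier is measured from the complex of the two partners, save where something else is named. Also, by bond order is meant the Wiberg bond order in the IAO basis.

Follow the reacting atoms from the reactant end toward the product end. Where does the transition state lie? The transition state lies at 42% of the stretch of the path in which the bonds change. Keep your eye on C6-C7 and O8-C5 at that spot: once 42% of the stretch of the path in which the bonds change lies behind, the electronic energy at B3LYP-D3(BJ)/def2-SVP in the gas phase has come to 16.8 kcal/mol above the complex of the two partners; C6-C7 measures 2.21 Å (bond order 0.32), O8-C5 measures 2.01 Å (0.38).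

How high is the climb to that spot? The climb comes out as a 16.8 kcal/mol barrier above the complex of the two partners, in electronic energy at B3LYP-D3(BJ)/def2-SVP in the gas phase. Beside it stands an 18.8 kcal/mol barrier above the complex of the two partners, in electronic energy at ωB97M-V/def2-TZVP//B3LYP-D3(BJ)/def2-SVP in the gas phase.

Is this transition state early or late? At the transition state the two forming bonds stand, on average, at 33% of their change in bond order; under 40% counts as early and over 60% as late, so it is early; the per cent of the stretch measures something else, the place on the way. The path runs in one stage.

Now read C6-C7 and O8-C5 again: once 100% of the stretch of the path in which the bonds change lies behind, the electronic energy at B3LYP-D3(BJ)/def2-SVP in the gas phase has come to 28.3 kcal/mol below the complex of the two partners; C6-C7 measures 1.56 Å (bond order 0.93), O8-C5 measures 1.41 Å (1.02).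

The path goes on beyond the point at 100% of that stretch: the energy there is still 7.8 kcal/mol above the minimum at the product end of the path. For the whole step the calculation gives a -36.1 kcal/mol reaction energy between the minima at the two ends of the path, in electronic energy at B3LYP-D3(BJ)/def2-SVP in the gas phase.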